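Start with the bonds that have to be made and broken, and read them off the reaction itself: `Cc1ccc(/[N:1]=[CH:5]/[CH:3]=[CH:9]\[CH3:7])cc1>>Cc1ccc([NH:1]/[CH:5]=[CH:3]\[CH:9]=[CH2:7])cc1`. H7-N1 forms and H7-C7 breaks. What else changes? Follow the labels along the chain. In the reactant, N1 carries the methyl-bearing benzene ring and is double-bonded to C5; C5 is joined to C3, C3 is double-bonded to C9, and C9 holds the methyl carbon C7, which carries H7. In the product, C5-N1 drops to a single bond, C3-C5 rises to a double bond, C9-C3 drops to a single bond and C7-C9 rises to a double bond. The step drawn here, read from left to right, is a [1,5] sigmatropic shift of hydrogen from a methyl group, cis to the imine carbon and facing the lone pair of nitrogen, to the nitrogen of a 1-azadiene, giving a dienamine.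

The saddle point and the minima on both sides were optimised at B3LYP-D3(BJ)/def2-SVP, and every other level you meet today is a single point on those structures. What are the open questions? How high is the barrier for carrying H7 from C7 to N1, what reaction energy comes with it, and how far do both numbers differ from level to level? The setting, unless another is named: electronic energy, B3LYP-D3(BJ)/def2-SVP, the gas phase, with a barrier measured from the reactant at its lowest located minimum.

The geometry's own level comes first: the calculation gives a barrier that comes to 25.3 kcal/mol above the reactant at its lowest located minimum, in electronic energy at B3LYP-D3(BJ)/def2-SVP in the gas phase. Beside it stands a -0.6 kcal/mol reaction energy between the reactant and the product, each at its lowest located minimum, in electronic energy at B3LYP-D3(BJ)/def2-SVP in the gas phase. Now take the dispersion term away on the same structures. What remains? You get a barrier that comes to 26.2 kcal/mol above the reactant at its lowest located minimum, in electronic energy at B3LYP/def2-SVP//B3LYP-D3(BJ)/def2-SVP in the gas phase. That single point also carries a -0.7 kcal/mol reaction energy between the reactant and the product, each at its lowest located minimum, in electronic energy at B3LYP/def2-SVP//B3LYP-D3(BJ)/def2-SVP in the gas phase. At B3LYP-D3(BJ)/def2-SVP, in electronic energy, the D3(BJ) dispersion term moves the barrier, counted from the reactant at its lowest located minimum, by 0.9 kcal/mol: the two values count as about the same.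

Next, change the basis set alone. On those structures you now read a barrier that comes to 26.8 kcal/mol above the reactant at its lowest located minimum, in electronic energy at B3LYP-D3(BJ)/def2-TZVP//B3LYP-D3(BJ)/def2-SVP in the gas phase. Alongside comes a -0.5 kcal/mol reaction energy between the reactant and the product, each at its lowest located minimum, in electronic energy at B3LYP-D3(BJ)/def2-TZVP//B3LYP-D3(BJ)/def2-SVP in the gas phase. Set against B3LYP-D3(BJ)/def2-SVP, B3LYP-D3(BJ)/def2-TZVP//B3LYP-D3(BJ)/def2-SVP raises the barrier, counted from the reactant at its lowest located minimum, by 1.5 kcal/mol; both barriers are in electronic energy in the gas phase.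

Now try a different functional on the first basis set. This single point has a barrier that comes to 23.3 kcal/mol above the reactant at its lowest located minimum, in electronic energy at PBE0-D3(BJ)/def2-SVP//B3LYP-D3(BJ)/def2-SVP in the gas phase. With it stands a -1.3 kcal/mol reaction energy between the reactant and the product, each at its lowest located minimum, in electronic energy at PBE0-D3(BJ)/def2-SVP//B3LYP-D3(BJ)/def2-SVP in the gas phase. Set against B3LYP-D3(BJ)/def2-SVP, PBE0-D3(BJ)/def2-SVP//B3LYP-D3(BJ)/def2-SVP lowers the barrier, counted from the reactant at its lowest located minimum, by 2.0 kcal/mol; both barriers are in electronic energy in the gas phase.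

Two levels remain, and each changes both functional and basis set. Take them one at a time. The first brings a barrier that comes to 30.0 kcal/mol above the reactant at its lowest located minimum, in electronic energy at M06-2X/6-31G(d)//B3LYP-D3(BJ)/def2-SVP in the gas phase. With it comes a 3.5 kcal/mol reaction energy between the reactant and the product, each at its lowest located minimum, in electronic energy at M06-2X/6-31G(d)//B3LYP-D3(BJ)/def2-SVP in the gas phase. Set against B3LYP-D3(BJ)/def2-SVP, M06-2X/6-31G(d)//B3LYP-D3(BJ)/def2-SVP raises the barrier, counted from the reactant at its lowest located minimum, by 4.7 kcal/mol; both barriers are in electronic energy in the gas phase. The other brings a barrier that comes to 28.1 kcal/mol above the reactant at its lowest located minimum, in electronic energy at ωB97X-D/def2-TZVP//B3LYP-D3(BJ)/def2-SVP in the gas phase. Next to it stands a -0.2 kcal/mol reaction energy between the reactant and the product, each at its lowest located minimum, in electronic energy at ωB97X-D/def2-TZVP//B3LYP-D3(BJ)/def2-SVP in the gas phase. Set against B3LYP-D3(BJ)/def2-SVP, ωB97X-D/def2-TZVP//B3LYP-D3(BJ)/def2-SVP raises the barrier, counted from the reactant at its lowest located minimum, by 2.8 kcal/mol; both barriers are in electronic energy in the gas phase.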